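Notes to self, so I can redo this one from the structures. Start at the reactant end of the path, with the reactant as drawn: `CO[C:2](=O)[CH-:1][N+:7](C)(C)[CH2:4][C:3](F)=[CH2:8]`. C1 carries one hydrogen, the formal negative charge and the ester carbon C2, and it is bonded to N7. N7 carries the formal positive charge and two methyl groups, and its fourth bond goes to the methylene carbon C4. C4 is joined to C3, which bears the fluorine and a double bond to the terminal methylene carbon C8. So the two charged centres are directly bonded, and C8 stands three bonds along from N7.

The whole step as drawn: `CO[C:2](=O)[CH-:1][N+:7](C)(C)[CH2:4][C:3](F)=[CH2:8]>>CO[C:2](=O)[C@H:1]([CH2:8][C:3](F)=[CH2:4])[N:7](C)C`. As drawn, from left to right, this step is a [2,3]-sigmatropic rearrangement of an allylic sulfonium or ammonium ylide.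

Reading the two sides against each other, C8-C1 forms and C4-N7 breaks. C3-C4 rises to a double bond and C8-C3 drops to a single bond. The fluorine stays on C3. C4 ends up as the terminal methylene carbon, and C8 as the link between C1 and C3. C1 keeps its ester group and its nitrogen, now a neutral dimethylamino group, and the formal charges are gone on the product side.

For the numbers ahead: energies are given in electronic energy at B3LYP-D3(BJ)/def2-SVP in the gas phase, unless something else is named, and a barrier is counted from the minimum at the reactant end of the path. The bond orders are of Wiberg's kind, in the IAO basis and the charges are IAO charges.

Where does the transition state lie? The transition state lies at 14% of the stretch of the path in which the bonds change. Now C4-N7 and C8-C1 at the saddle point: 14% into the stretch of the path in which the bonds change, the electronic energy at B3LYP-D3(BJ)/def2-SVP in the gas phase stands at 4.5 kcal/mol above the minimum at the reactant end of the path; C8-C1 is 3.05 Å long (bond order 0.08), C4-N7 is 1.88 Å long (0.56). How much of their change in bond order have the two bonds made by then? The two forming and breaking bonds have made 23% of their change in bond order at the transition state, on average: by that measure (under 40% early, over 60% late) it is early; where it lies on the way, in per cent of the stretch, is another measure. Which of the two has come further there? At the transition state, C8-C1 is less advanced than C4-N7. The climb to the saddle point comes to a 4.5 kcal/mol barrier in electronic energy above the minimum at the reactant end of the path at B3LYP-D3(BJ)/def2-SVP in the gas phase. Next to it stands an 11.2 kcal/mol barrier in electronic energy above the minimum at the reactant end of the path at ωB97M-V/def2-TZVP//B3LYP-D3(BJ)/def2-SVP in the gas phase.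

Do C4-N7 and C8-C1 change together, or one after the other? Along the path C4-N7 changes before C8-C1. C4-N7 is half changed at 20% of the stretch of the path in which the bonds change, and C8-C1 is half changed at 70% of that stretch. The path has a single stage.

Back to C8-C1 and C4-N7 once more: 98% into the stretch of the path in which the bonds change, the electronic energy at B3LYP-D3(BJ)/def2-SVP in the gas phase stands at 26.9 kcal/mol below the minimum at the reactant end of the path; C8-C1 is 1.66 Å long (bond order 0.85), C4-N7 is 2.83 Å long (0.01). The point at 98% of that stretch is not the path's end: its energy stands 15.5 kcal/mol above the minimum at the product end of the path. The step has a reaction energy of -42.4 kcal/mol in electronic energy between the minima at the two ends of the path at B3LYP-D3(BJ)/def2-SVP in the gas phase.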